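Which groups sit on the reacting atoms, and which sit next to them? You can read that straight off the drawing: `C[C:5]#[N+:1][C-:4](c1ccc(F)cc1)[CH:9]=[C:10](C)[CH3:8]>>C/[CH:5]=[N:1]/[C:4](c1ccc(F)cc1)=[CH:9]\[C:10](C)=[CH2:8]`.

The step drawn here, read from left to right, is a [1,6] shift of hydrogen from a methyl group, cis to the dipole on the far carbon of the vinyl group, to the nitrile carbon of a C-vinyl nitrile ylide, giving a 2-azatriene.

Start at the receiving end. What does C5 carry? A methyl group, and a triple bond to N1, which bears the formal positive charge. Beyond N1 stands C4, with the formal negative charge and a para-fluorophenyl group. C4 is joined to C9, which carries one hydrogen and is double-bonded to C10. And C10? It holds two carbons: a methyl group with no label on it, and C8, the methyl carbon that owns H8.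

Now go through the right-hand side. H8-C5 forms and H8-C8 breaks: H8 passes from C8 to C5. What happens to the bonds in between? C8-C10 rises to a double bond, which leaves C8 as a methylene end with two hydrogens. C10-C9 drops to a single bond, and C9-C4 rises to a double bond. The triple bond between carbon and nitrogen is drawn as a double bond on the right, and C5 now bears the former H8, its methyl group and that double bond to nitrogen. Where have the formal charges gone? The product as drawn has none on any atom: it is a neutral open chain.

No structure was relaxed in a solvent model: each such model acts on the gas-phase geometries as they are; the zero of every barrier is the reactant at its lowest located minimum; every barrier here is an electronic energy at B3LYP-D3(BJ)/def2-SVP.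

For this step a barrier of 11.8 kcal/mol in a conductor-like polarizable continuum model of acetonitrile stands beside one of 12.4 kcal/mol in the SMD (solvation model based on density) continuum model of acetonitrile, a shift of +0.6 kcal/mol with the change of model.

With 166 steps of this class counted, the shift of the barrier has +0.6 kcal/mol as its median and +0.5 kcal/mol to +0.8 kcal/mol as the span of eight in ten; this step is one of the counted; it lies within that span.

When a further step of the class is taken up, the class's rule gives that step's barrier in the SMD model of acetonitrile as the one in the conductor-like model of acetonitrile plus 0.6 kcal/mol, plus or minus 0.2 kcal/mol, the farthest that the span runs from its median; that margin is on the change of model alone.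

For the step at hand, 11.8 kcal/mol plus 0.6 kcal/mol gives 12.4 kcal/mol, the very value computed in the SMD model of acetonitrile, to the tenth; the barrier in the conductor-like model of acetonitrile, left as it is, lies 0.6 kcal/mol from the value computed in the SMD model of acetonitrile.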